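`C[c:2]1[n:9][n:4][cH:6][n:10][n:8]1.[CH2:7]=[CH2:3]>>C[C@@:2]12[N:9]=[N:4][C@@H:6]([N:10]=[N:8]1)[CH2:3][CH2:7]2`

`C[c:2]1[n:9][n:4][cH:6][n:10][n:8]1.O=C(C(F)(F)F)[CH:7]=[CH2:3]>>C[C@@:2]12[N:9]=[N:4][C@@H:6]([N:10]=[N:8]1)[CH2:3][C@H:7]2C(=O)C(F)(F)F`

As drawn, from left to right, either reaction is a Diels-Alder reaction of an azine with an alkene or allene.

The azine is the same in both reactions: a tetrazine, a six-membered ring of C2, N9, N4, C6, N10 and N8, in which C2 carries a methyl group and C6 a hydrogen. Four of its six ring atoms are nitrogen, joined in the pairs N9-N4 and N8-N10. Its partner in each case is an alkene with the double bond C7-C3. In the hydrogen member this alkene is ethene, with C7 and C3 both methylene ends. In the trifluoroacetyl member C3 is again a methylene end, and C7 carries a trifluoroacetyl group, a ketone carbonyl whose carbon also bears a trifluoromethyl group. This group is the one change between the members, and it stands directly on a reacting atom: C7 forms a new bond to the ring. Two bonds form in each reaction, C2-C7 and C6-C3, so the alkene carbons span the ring between C2 and C6. C7-C3 drops to a single bond. N8-N10 rises to a double bond, as does N9-N4, and C2-N8, C2-N9, N10-C6 and N4-C6 each drop to a single bond. Each product is bicyclic, with C2 and C6 as bridgeheads joined by three two-atom bridges: N9-N4, N8-N10 and C7-C3. The methyl group stays on C2, and the trifluoroacetyl group stays on C7.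

All barriers here come from one level, B3LYP-D3(BJ)/def2-SVP, in the gas phase; the two barriers have the same kind of zero: the separated molecules; at 1.0 kcal/mol or less a gap counts as too close to call; both kinds of energy are computed on one set of geometries, optimised at B3LYP-D3(BJ)/def2-SVP, with the harmonic frequencies from there; the free energies are for 298.15 K, each molecule taken as an ideal gas at 1 atm; at the saddle point the two molecules move as one: of two molecules' translation and rotation only one molecule's is left, and the free energy counts that loss where the electronic energy does not.

For the hydrogen member the barrier in electronic energy is 8.6 kcal/mol, for the trifluoroacetyl member it is 10.5 kcal/mol: the hydrogen member has the lower barrier, by 1.9 kcal/mol.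

In free energy, the hydrogen member has a barrier of 24.1 kcal/mol and the trifluoroacetyl member one of 27.5 kcal/mol, a gap of 3.4 kcal/mol with the hydrogen member as the lower.

From electronic energy to free energy the hydrogen member's barrier moves by +15.5 kcal/mol and the trifluoroacetyl member's by +17.0 kcal/mol; the gap, the trifluoroacetyl member's barrier less the hydrogen member's, goes from +1.9 kcal/mol to +3.4 kcal/mol: a move of 1.5 kcal/mol.

Over 319 counted pairs, made of 277 reactions of this class, a gap moves by 0.6 kcal/mol in the median where a barrier moves by 15.9 kcal/mol (sizes alone), and by 1.1 kcal/mol or less in eight pairs of ten; taken over the 193 pairs whose gap is called in electronic energy: the same order in free energy in 157, the other order in none, too close to call in 36; the class's count takes in this pair too.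

With a further pair of the class in view, the gap in free energy is estimated as the gap in electronic energy, plus or minus 1.1 kcal/mol in eight cases of ten; the barriers themselves move at least twice as far: 15.9 kcal/mol in the median against 0.6 kcal/mol; the 1.1 kcal/mol comes from the spread of the gaps' moves and says nothing of the error of the harmonic treatment.

Here the gap moves by 1.5 kcal/mol, which is beyond the allowance of 1.1 kcal/mol; the order of the two holds, with the hydrogen member the lower in electronic energy as in free energy.

How often such an estimate holds was counted on some computed cases of the class; for further cases it may hold less often.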